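What becomes of this four-membered ring when it comes apart, and how high is the barrier on the way?

The ring of atoms in which the bonds change is drawn on the left of this reaction: `[H]/N=[C:2]1\[O:5][CH2:9][C:8]1(C)C>>C[C:8](C)=[C:2]=N.[O:5]=[CH2:9]`. What changes in this step is this: a carbon-carbon bond breaks, a carbon-oxygen bond breaks, a carbon-carbon single bond becomes a double bond and a carbon-oxygen single bond becomes a double bond; the class of this step holds steps that start from one molecule, taken from two public data sets and computed anew, that share one pattern of such changes with it. For the class it counts which bonds change and which of them share an atom, nothing else in the molecule; no member has more than 9 non-hydrogen atoms.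

The reactant is one molecule built on one four-membered ring, whose members run C2, O5, C9, C8 and back to C2. C2 is the ring carbon joined to O5 and C8, and outside the ring it carries a double bond to a nitrogen that bears one hydrogen. O5 is an ether oxygen between C2 and C9. C9 is a methylene carbon with two hydrogens. C8 is joined to C2 and C9 and carries two methyl groups. All four ring bonds change. C8-C9 breaks and O5-C2 breaks; these two lie opposite each other in the ring and share no atom. C8-C2 rises to a double bond, and C9-O5 rises to a double bond. The products are two molecules. One is formaldehyde, with its new carbon-oxygen double bond. The other holds a new carbon-carbon double bond in a chain of two double bonds, with C2 between C8 and the nitrogen and the two methyl groups at the end on C8.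

The two barriers are taken from the minimum at the reactant end of the path; one level serves throughout, B3LYP-D3(BJ)/def2-SVP in the gas phase, for geometries and harmonic frequencies too; in this class one molecule passes through the saddle point. Vibrations keep half a quantum each even at absolute zero: the zero-point energy; its change on the way to the saddle point goes into the barrier. This step's barrier: 65.1 kcal/mol in electronic energy, 60.4 kcal/mol with zero-point energy; the correction is -4.7 kcal/mol. 90 steps counted for the class: a median correction of -3.1 kcal/mol, four in five between -4.0 kcal/mol and -2.4 kcal/mol; this step's correction lies under that range. For a further step of the class: its electronic barrier less 3.1 kcal/mol, margin 0.9 kcal/mol: enough in at least four of five counted steps. Tried on this step: 65.1 kcal/mol with 3.1 kcal/mol taken off comes to 62.0 kcal/mol; the calculation gives 60.4 kcal/mol: 1.6 kcal/mol off, outside the margin.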